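`C=C[N:8](O)[O:5][CH:2]=C`

Student: If a paper quotes a barrier for this vinyl shift from oxygen to nitrogen, how much does that number depend on the level it was obtained at?

Tutor: Begin with the ring of three atoms, N8, O5 and C2, in which the bonds change at the saddle point. In the reactant `C=C[N:8](O)[O:5][CH:2]=C` the nitrogen N8 carries a vinyl group, a hydroxyl group and the oxygen O5, and O5 in turn holds the vinyl carbon C2. In the product `C=C[N+:8](O)([O-:5])[CH:2]=C` that carbon sits on nitrogen. So N8-C2 forms and C2-O5 breaks, while N8 stays bonded to O5 throughout. As drawn, N8 ends with four substituents and a positive formal charge, and O5 is left with nitrogen as its only neighbour and a negative formal charge. The whole step reads `C=C[N:8](O)[O:5][CH:2]=C>>C=C[N+:8](O)([O-:5])[CH:2]=C`.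

The structures tell us which bonds change; they give no height for the pass between the two minima. What does the climb cost at the level that located the saddle point? What do the other two levels give when they are applied as single points to the same set of optimised structures? And what does the step cost from one minimum to the other?

Before any energy, the convention: energies are given in electronic energy at B3LYP-D3(BJ)/def2-SVP in the gas phase, unless something else is named, and a barrier is counted from the minimum at the reactant end of the path.

Now the heights, one level after another: with the saddle point and the minima on both sides kept as optimised at B3LYP-D3(BJ)/def2-SVP, the barrier in electronic energy above the minimum at the reactant end of the path in the gas phase comes to 50.3 kcal/mol at B3LYP-D3(BJ)/def2-SVP, 49.6 kcal/mol at M06-2X/def2-TZVP and 49.4 kcal/mol at ωB97M-V/def2-TZVP.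

The reaction energies come next, in the same order of levels. For the geometry's own level the result is a 14.1 kcal/mol reaction energy in electronic energy between the minima at the two ends of the path at B3LYP-D3(BJ)/def2-SVP in the gas phase. The second level yields a 15.2 kcal/mol reaction energy in electronic energy between the minima at the two ends of the path at M06-2X/def2-TZVP//B3LYP-D3(BJ)/def2-SVP in the gas phase. The third returns a 14.4 kcal/mol reaction energy in electronic energy between the minima at the two ends of the path at ωB97M-V/def2-TZVP//B3LYP-D3(BJ)/def2-SVP in the gas phase.

That leaves your actual question, the shifts against the geometry's own level. For the second level, in electronic energy in the gas phase, the change from B3LYP-D3(BJ)/def2-SVP to M06-2X/def2-TZVP//B3LYP-D3(BJ)/def2-SVP moves the barrier, counted from the minimum at the reactant end of the path, by 0.7 kcal/mol, which counts as about the same. For the third, in electronic energy in the gas phase, the change from B3LYP-D3(BJ)/def2-SVP to ωB97M-V/def2-TZVP//B3LYP-D3(BJ)/def2-SVP moves the barrier, counted from the minimum at the reactant end of the path, by 0.9 kcal/mol, which counts as about the same.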